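`COC(OC)[C:9]([S:8][CH2:3][CH:7]=[CH2:4])=[CH2:5]`

Six atoms carry every change in this step: S8, C3, C7, C4, C5 and C9. In the reactant `COC(OC)[C:9]([S:8][CH2:3][CH:7]=[CH2:4])=[CH2:5]` sulfur S8 links an allyl group, C3 to C7 to C4, with a vinyl carbon C9 that bears the methylene end C5 and the dimethoxymethyl group. In the product `COC(OC)[C:9](=[S:8])[CH2:5][CH2:4][CH:7]=[CH2:3]` the chain is joined the other way round. C5-C4 forms and S8-C3 breaks. C9-S8 rises to a double bond and so does C3-C7, while C5-C9 drops to a single bond and C7-C4 does likewise. At the saddle point the reacting atoms form a ring of six atoms in the chair shape. That saddle point and the minima on both sides were optimised at B3LYP-D3(BJ)/def2-SVP; every other level named below is a single point on those structures.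

What has to be known before any height is quoted? The convention: what follows is electronic energy at B3LYP-D3(BJ)/def2-SVP in the gas phase wherever nothing else is named, with each barrier counted from the reactant at its lowest located minimum.

How high is the saddle point at the geometry's own level? The answer is a barrier of 19.7 kcal/mol in electronic energy above the reactant at its lowest located minimum at B3LYP-D3(BJ)/def2-SVP in the gas phase. What remains when the dispersion term is left out? Then the step has a barrier of 21.4 kcal/mol in electronic energy above the reactant at its lowest located minimum at B3LYP/def2-SVP//B3LYP-D3(BJ)/def2-SVP in the gas phase. And with the other basis set under the same functional? Here the result is a barrier of 18.0 kcal/mol in electronic energy above the reactant at its lowest located minimum at B3LYP-D3(BJ)/6-31G(d)//B3LYP-D3(BJ)/def2-SVP in the gas phase. Next in the row stands a barrier of 21.9 kcal/mol in electronic energy above the reactant at its lowest located minimum at M06-2X/6-31G(d)//B3LYP-D3(BJ)/def2-SVP in the gas phase. The two remaining levels are taken one at a time. One single point yields a barrier of 25.9 kcal/mol in electronic energy above the reactant at its lowest located minimum at ωB97X-D/def2-TZVP//B3LYP-D3(BJ)/def2-SVP in the gas phase. The other yields a barrier of 25.6 kcal/mol in electronic energy above the reactant at its lowest located minimum at ωB97M-V/def2-TZVP//B3LYP-D3(BJ)/def2-SVP in the gas phase.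

Where does the product lie against the reactant? At the geometry's own level the calculation finds a reaction energy in electronic energy between the separate, relaxed molecules of the two sides at B3LYP-D3(BJ)/def2-SVP in the gas phase that comes to -4.5 kcal/mol. With the dispersion term left out there is a reaction energy in electronic energy between the separate, relaxed molecules of the two sides at B3LYP/def2-SVP//B3LYP-D3(BJ)/def2-SVP in the gas phase that comes to -5.1 kcal/mol. Then come a reaction energy in electronic energy between the separate, relaxed molecules of the two sides at B3LYP-D3(BJ)/6-31G(d)//B3LYP-D3(BJ)/def2-SVP in the gas phase that comes to -5.0 kcal/mol and a reaction energy in electronic energy between the separate, relaxed molecules of the two sides at M06-2X/6-31G(d)//B3LYP-D3(BJ)/def2-SVP in the gas phase that comes to -4.1 kcal/mol. The last pair are a reaction energy in electronic energy between the separate, relaxed molecules of the two sides at ωB97X-D/def2-TZVP//B3LYP-D3(BJ)/def2-SVP in the gas phase that comes to -3.0 kcal/mol and a reaction energy in electronic energy between the separate, relaxed molecules of the two sides at ωB97M-V/def2-TZVP//B3LYP-D3(BJ)/def2-SVP in the gas phase that comes to -2.3 kcal/mol.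

How far, and which way, does each barrier stand from that of the geometry's own level? For the dispersion term, at B3LYP-D3(BJ)/def2-SVP, in electronic energy, the D3(BJ) dispersion term lowers the barrier, counted from the reactant at its lowest located minimum, by 1.7 kcal/mol. In electronic energy in the gas phase, the change from B3LYP-D3(BJ)/def2-SVP to B3LYP-D3(BJ)/6-31G(d)//B3LYP-D3(BJ)/def2-SVP lowers the barrier, counted from the reactant at its lowest located minimum, by 1.7 kcal/mol. In electronic energy in the gas phase, the change from B3LYP-D3(BJ)/def2-SVP to M06-2X/6-31G(d)//B3LYP-D3(BJ)/def2-SVP raises the barrier, counted from the reactant at its lowest located minimum, by 2.1 kcal/mol. In electronic energy in the gas phase, the change from B3LYP-D3(BJ)/def2-SVP to ωB97X-D/def2-TZVP//B3LYP-D3(BJ)/def2-SVP raises the barrier, counted from the reactant at its lowest located minimum, by 6.2 kcal/mol. In electronic energy in the gas phase, the change from B3LYP-D3(BJ)/def2-SVP to ωB97M-V/def2-TZVP//B3LYP-D3(BJ)/def2-SVP raises the barrier, counted from the reactant at its lowest located minimum, by 5.9 kcal/mol.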